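`O=[S@:4]1[CH2:9][C:8](Cl)=[CH:5][CH2:6][O:2]1`

Two bonds have to go: C9-S4 breaks and C6-O2 breaks. Both belong to the ring of `O=[S@:4]1[CH2:9][C:8](Cl)=[CH:5][CH2:6][O:2]1`, where S4 is tied to the methylene carbon C9 and O2 to the methylene carbon C6. Between those two carbons lie C8, which carries the chlorine, and C5. As drawn, C9-C8 rises to a double bond, C5-C6 rises to a double bond, S4-O2 rises to a double bond, and C8-C5 drops to a single bond. What leaves the ring is `O=S=O`, and what stays is the chlorinated diene `C=CC(=C)Cl`. The whole change is written `O=[S@:4]1[CH2:9][C:8](Cl)=[CH:5][CH2:6][O:2]1>>O=[S:4]=[O:2].Cl[C:8](=[CH2:9])[CH:5]=[CH2:6]`.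

At the saddle point the reacting atoms form a ring of six atoms, and the calculation labels the shape exo. The geometries of the saddle point and of the minima on both sides come from B3LYP-D3(BJ)/def2-SVP in the gas phase; every other level named below is a single point on those structures.

How high is the climb out of the ring, and what does the fragmentation cost from end to end? A word on conventions: energies are given in electronic energy at B3LYP-D3(BJ)/def2-SVP in the gas phase, unless something else is named, and a barrier is counted from the reactant at its lowest located minimum. The optimisation's own level yields a barrier in electronic energy above the reactant at its lowest located minimum at B3LYP-D3(BJ)/def2-SVP in the gas phase that comes to 21.1 kcal/mol. For the two fragments set against the ring it yields a 14.3 kcal/mol reaction energy in electronic energy between the separate, relaxed molecules of the two sides at B3LYP-D3(BJ)/def2-SVP in the gas phase.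

How far does the number differ once the level is changed? I take the levels one name at a time, beginning with the one that keeps the basis set. Here I read a barrier in electronic energy above the reactant at its lowest located minimum at PBE0-D3(BJ)/def2-SVP//B3LYP-D3(BJ)/def2-SVP in the gas phase that comes to 26.9 kcal/mol. Set against B3LYP-D3(BJ)/def2-SVP, PBE0-D3(BJ)/def2-SVP//B3LYP-D3(BJ)/def2-SVP raises the barrier, counted from the reactant at its lowest located minimum, by 5.8 kcal/mol, both in electronic energy in the gas phase. The cost of the fragmentation appears as a 21.8 kcal/mol reaction energy in electronic energy between the separate, relaxed molecules of the two sides at PBE0-D3(BJ)/def2-SVP//B3LYP-D3(BJ)/def2-SVP in the gas phase.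

The next name on my list brings a barrier in electronic energy above the reactant at its lowest located minimum at M06-2X/6-311+G(d,p)//B3LYP-D3(BJ)/def2-SVP in the gas phase that comes to 29.0 kcal/mol. Set against B3LYP-D3(BJ)/def2-SVP, M06-2X/6-311+G(d,p)//B3LYP-D3(BJ)/def2-SVP raises the barrier, counted from the reactant at its lowest located minimum, by 7.9 kcal/mol, both in electronic energy in the gas phase. With it comes a 17.6 kcal/mol reaction energy in electronic energy between the separate, relaxed molecules of the two sides at M06-2X/6-311+G(d,p)//B3LYP-D3(BJ)/def2-SVP in the gas phase.

The last two levels share a name and differ in basis set. The single point with the Pople-type set returns a barrier in electronic energy above the reactant at its lowest located minimum at ωB97X-D/6-311+G(d,p)//B3LYP-D3(BJ)/def2-SVP in the gas phase that comes to 26.9 kcal/mol. Set against B3LYP-D3(BJ)/def2-SVP, ωB97X-D/6-311+G(d,p)//B3LYP-D3(BJ)/def2-SVP raises the barrier, counted from the reactant at its lowest located minimum, by 5.7 kcal/mol, both in electronic energy in the gas phase. Its end-to-end figure is a 12.3 kcal/mol reaction energy in electronic energy between the separate, relaxed molecules of the two sides at ωB97X-D/6-311+G(d,p)//B3LYP-D3(BJ)/def2-SVP in the gas phase.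

With the other basis set the result is a barrier in electronic energy above the reactant at its lowest located minimum at ωB97X-D/def2-TZVP//B3LYP-D3(BJ)/def2-SVP in the gas phase that comes to 25.1 kcal/mol. Set against B3LYP-D3(BJ)/def2-SVP, ωB97X-D/def2-TZVP//B3LYP-D3(BJ)/def2-SVP raises the barrier, counted from the reactant at its lowest located minimum, by 4.0 kcal/mol, both in electronic energy in the gas phase. For the fragments this final single point has a 6.7 kcal/mol reaction energy in electronic energy between the separate, relaxed molecules of the two sides at ωB97X-D/def2-TZVP//B3LYP-D3(BJ)/def2-SVP in the gas phase.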